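Start at the reactant end of the path, before any bond has started to change: `Fc1cc(F)cc(/[CH:4]=[CH:6]/[CH2:2][B:3]2OCCO2)c1>>Fc1cc(F)cc([C@@H:4]([CH:6]=[CH2:2])[B:3]2OCCO2)c1`. As drawn, from left to right, this step is a 1,3-borotropic shift of an allylboron compound.

Left side first. One neutral molecule, and nothing else is drawn taking part. B3 carries two oxygens and one carbon, C2. The dioxaborolane ring counts five atoms, two oxygens and two methylene carbons among them, and it stays intact from one side of the arrow to the other. C2 is a methylene carbon with two hydrogens, joined to B3 and C6. C6 bears one hydrogen and has a double bond to C4, drawn trans. C4 bears one hydrogen and the aryl group. That aryl group is a phenyl ring with two fluorines, both meta to the ring carbon joined to C4; the two ortho positions carry hydrogen. The fluorines are on the ring, then, and the atoms that react have only hydrogens, carbon and, at B3, the two oxygens around them.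

Now the bonds, read from left to right. B3-C4 forms. B3-C2 breaks. C2-C6 rises to a double bond, and C6-C4 drops to a single bond. No hydrogen changes its carbon: C6 keeps its one hydrogen, and C2 keeps both of its own.

Right side. C2 is now the terminal methylene of a vinyl group, with C6 as its inner carbon. C4 carries four different groups: hydrogen, the aryl group, B3 and C6. It is a stereocentre, drawn with one configuration. C4 stands between the aryl ring and the double bond, which touched the ring directly on the left side. Every atom of the reactant is present in the product, so the two are isomers. The reacting atoms are four: B3, C2, C6 and C4. The two bonds to watch along the path are B3-C4 and B3-C2.

A bond's progress is the share made of its change in Wiberg bond order from end to end of the path; the energies, electronic, in the gas phase, at B3LYP-D3(BJ)/def2-SVP, count from the minimum at the reactant end of the path. The step has a barrier of 41.9 kcal/mol and a reaction energy of +6.0 kcal/mol. At the saddle point B3-C4 measures 1.84 Å (bond order 0.48) and B3-C2 measures 1.92 Å (bond order 0.43). There the two forming and breaking bonds have come 54% of their way on the mean; in its class, 52 steps computed alike, the median is 54% and eight of ten lie between 51% and 58%: this step lies inside that span. Of these steps the half with a reaction energy of +5.4 kcal/mol or under has its saddle points at a median of 53%, the other half at 54%: within a point of each other: in this class the two halves do not part; this step is of the more uphill half. Three classes computed alike, in the order of their median reaction energies, each with that median and with the median of how far the bonds have come at its saddle points: 32 steps of the kind an uncatalysed four-centre hydrosilylation of a carbonyl group: -36.1 kcal/mol, 42%; 210 steps of the kind a four-electron ring opening of a 2H-oxete: -27.6 kcal/mol, 48%; this step's own class, 52 steps: +5.4 kcal/mol, 54%. Eight of ten or more of the steps of this step's class keep within 4 points of its median; allow for as much on a next step of the class.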